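`CC(C)(C)[C:6]#[N+:2][S-:5].CS[CH:8]=[CH2:9]`

The bonds to be made are C6-C9 and S5-C8, in this reaction: `CC(C)(C)[C:6]#[N+:2][S-:5].CS[CH:8]=[CH2:9]>>CS[C@@H:8]1[S:5][N:2]=[C:6](C(C)(C)C)[CH2:9]1`. As drawn, from left to right, this step is a 1,3-dipolar cycloaddition of a nitrile sulfide to an alkene. On the left stands the nitrile sulfide, a chain of C6, N2 and S5 with a tert-butyl group on C6, a triple bond from C6 to N2, a formal plus charge on N2 and a formal minus charge on S5. Its partner is methyl vinyl sulfide: C8 carries the methylthio group and one hydrogen, and C9 is the methylene end of the double bond. On the right stands one molecule, a dihydroisothiazole, whose five-membered ring runs S5, N2, C6, C9, C8. No bond breaks outright. C6-N2, triple in the nitrile sulfide, is a double bond in the product, and C9-C8 drops to a single bond. The formal charges are gone. In the product, C6 carries the tert-butyl group, N2 and C9. S5 is bonded to the carbon with the methylthio group. C8 now bears two sulfur atoms, a hydrogen and C9, and it is a stereocentre, drawn as one enantiomer. The geometries come from B3LYP-D3(BJ)/def2-SVP and stay the same at both levels; the comparison is of electronic energies in the gas phase; each reaction energy is taken between the separate, relaxed molecules of the two sides. The reaction energy of this step is -46.0 kcal/mol at M06-2X/def2-TZVP, -51.6 kcal/mol at ωB97M-V/def2-TZVP: the reaction energy shifts by -5.6 kcal/mol. Over 792 counted steps of this class, the same change of level shifts the reaction energy by -6.0 kcal/mol in the median, by -6.6 kcal/mol to -5.3 kcal/mol in eight of ten; this step, one of those counted, lies inside that span. As to a further step of the class, the estimate of the reaction energy at ωB97M-V/def2-TZVP is the value at M06-2X/def2-TZVP less 6.0 kcal/mol, with a margin of 0.7 kcal/mol (how far the span above reaches from its median); the margin tells how well the one level can stand in for the other in this class, not how accurate either is. For this step the rule yields -46.0 kcal/mol less 6.0 kcal/mol, that is -52.0 kcal/mol, against -51.6 kcal/mol at ωB97M-V/def2-TZVP; 0.4 kcal/mol apart, inside the margin.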